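What is the barrier of the step `C[C:4]1(C)[O:5][CH:8]=[C:2]1c1ccc(F)cc1>>C[C:4](C)=[C:2](c1ccc(F)cc1)[CH:8]=[O:5]`, and how does its number depend on the starting point of the count and on the level of theory?

One bond has to break, O5-C4, and no bond forms between atoms that were apart. The three other bonds of the ring stay, each with a new order. O5-C8 rises to a double bond. C2-C4 rises to a double bond. C8-C2 drops to a single bond. The reactant holds a ring of four atoms, and the product holds none. In the reactant, C4 carries two methyl groups and is bonded to O5 and C2. C2 carries the fluorophenyl group, and C8 carries one hydrogen. In the product, C4 keeps its two methyl groups and has lost O5, which is bonded to C8 alone.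

The step drawn here, read from left to right, is a four-electron ring opening of a 2H-oxete.

How high is the saddle point of this step above its start? From which point is the climb counted? How does the number respond when the same structures are taken to other levels?

Unless the sentence names something else, read every energy as electronic energy at ωB97M-V/def2-TZVP on geometries from B3LYP-D3(BJ)/def2-SVP in the gas phase and every barrier as measured from the reactant at its lowest located minimum.

On that count, the ring opening faces a barrier that comes to 28.4 kcal/mol in electronic energy above the reactant at its lowest located minimum at ωB97M-V/def2-TZVP//B3LYP-D3(BJ)/def2-SVP in the gas phase.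

The path itself ends, on its reactant side, in a minimum that is a starting point of its own. Counted from there, the step has a barrier that comes to 28.4 kcal/mol in electronic energy above the minimum at the reactant end of the path at ωB97M-V/def2-TZVP//B3LYP-D3(BJ)/def2-SVP in the gas phase.

Now the level of theory, with the structures held fixed. The barrier in electronic energy above the reactant at its lowest located minimum in the gas phase, always with the saddle point and the minima on both sides as optimised at B3LYP-D3(BJ)/def2-SVP, comes to 24.6 kcal/mol at B3LYP-D3(BJ)/def2-SVP, 24.1 kcal/mol at B3LYP-D3(BJ)/6-31G(d), 22.8 kcal/mol at B3LYP-D3(BJ)/def2-TZVP, 28.4 kcal/mol at PBE0-D3(BJ)/def2-SVP and 28.4 kcal/mol at ωB97M-V/def2-TZVP.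

Each of these values can be set against the level on which the geometries were optimised. One comparison keeps the functional and changes the basis set. With B3LYP-D3(BJ)/def2-SVP as the reference, B3LYP-D3(BJ)/6-31G(d)//B3LYP-D3(BJ)/def2-SVP moves the barrier, counted from the reactant at its lowest located minimum, by no more than 0.5 kcal/mol, in electronic energy in the gas phase: the two values count as about the same.

A further basis set under the same functional gives the next comparison. With B3LYP-D3(BJ)/def2-SVP as the reference, B3LYP-D3(BJ)/def2-TZVP//B3LYP-D3(BJ)/def2-SVP gives a barrier, counted from the reactant at its lowest located minimum, that is 1.8 kcal/mol lower, in electronic energy in the gas phase.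

The third comparison keeps the basis set and changes the functional. With B3LYP-D3(BJ)/def2-SVP as the reference, PBE0-D3(BJ)/def2-SVP//B3LYP-D3(BJ)/def2-SVP gives a barrier, counted from the reactant at its lowest located minimum, that is 3.8 kcal/mol higher, in electronic energy in the gas phase.

Where does the step lead? It leads to the open product `CC(C)=C(C=O)c1ccc(F)cc1`, with the ring gone.

The opening has a reaction energy that comes to -19.3 kcal/mol in electronic energy between the minima at the two ends of the path at B3LYP-D3(BJ)/def2-SVP in the gas phase.

The step has a reaction energy that comes to -16.8 kcal/mol in electronic energy between the minima at the two ends of the path at ωB97M-V/def2-TZVP//B3LYP-D3(BJ)/def2-SVP in the gas phase.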